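Question: which bonds change when the two molecules below react, what does each reacting atom carry into the product, and how high is the barrier of that step?

In `COC(=O)[N-:1][N+:4](C)=[CH2:2]`, the ester group sits on N1 through its carbonyl carbon, and N1 carries the formal negative charge. Its neighbour N4 carries the formal positive charge and a methyl group, and N4 is double-bonded to C2, a methylene end. In `Cl[C:5]#[CH:7]`, chlorine sits on C5 and hydrogen sits on C7, and a triple bond joins these two carbons. The product as drawn is `COC(=O)[N:1]1[N:4](C)[CH2:2][C:5](Cl)=[CH:7]1`.

The step drawn here, read from left to right, is a 1,3-dipolar cycloaddition of an azomethine imine to an alkyne.

The three-atom chain of the first molecule runs from N1 through N4 to C2, so its two ends are N1 and C2. The two carbons of the second molecule are C5 and C7. C2-C5 forms, which links the methylene end to the carbon that carries chlorine. N1-C7 forms, which links the nitrogen that carries the ester group to the carbon that carries hydrogen. Two bonds form in this step, and the drawn structures show none breaking. C2-N4 drops to a single bond, and the triple bond C5-C7 becomes a double bond. The product has a new five-membered ring of two nitrogens and three carbons, and both formal charges are gone from it. In that ring N1 bears the ester group, N4 the methyl group, C2 two hydrogens, C5 chlorine and C7 hydrogen.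

B3LYP-D3(BJ)/def2-SVP, gas phase, for energies, geometries and harmonic frequencies alike; in this class two molecules meet at the saddle point, and both barriers count from the separated molecules. Vibrations keep half a quantum each even at absolute zero: the zero-point energy; its change on the way to the saddle point goes into the barrier. This reaction's barrier: 5.2 kcal/mol in electronic energy, 6.0 kcal/mol with zero-point energy; the correction is +0.8 kcal/mol. 54 reactions counted for the class: a median correction of +1.0 kcal/mol, four in five between +0.7 kcal/mol and +1.2 kcal/mol. A margin of 0.3 kcal/mol around the electronic barrier plus 1.0 kcal/mol took in at least four in five of these reactions: keep it for a further reaction. 5.2 kcal/mol plus 1.0 kcal/mol makes 6.2 kcal/mol; computed: 6.0 kcal/mol; the gap, 0.2 kcal/mol, lies inside the margin.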